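Which groups sit on the reacting atoms of `C[N:7](C)[C@H:8](N)[CH2:1][O:2]N>>C[N:7](C)[CH2:1][C@H:8](N)[O:2]N`? C8, a stereocentre as drawn, bears one hydrogen, an amino group and N7, the nitrogen of a dimethylamino group. Its neighbour C1 is a methylene carbon bearing O2, and O2 in turn carries a second amino group.

The bonds that change in this step: a carbon-nitrogen bond forms, a carbon-oxygen bond forms, a carbon-nitrogen bond breaks and a carbon-oxygen bond breaks; the members of its class, steps that start from one molecule, drawn from two public data sets and recomputed here, share this pattern. Membership goes by the changing bonds and by which of them share an atom, not by what else the molecule bears; the largest member has 10 non-hydrogen atoms.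

Which atoms do those bonds join in this molecule? The reactant is one open-chain molecule with no ring and no formal charge, and C1 and C8 are directly bonded. N7 leaves C8 for C1: C8-N7 breaks and C1-N7 forms. O2 leaves C1 for C8: C1-O2 breaks and C8-O2 forms.

What shape do the reacting atoms take on the way across? At the saddle point C1, O2, C8 and N7 form a ring of four atoms. Each of the four changing bonds is one side of that ring.

What is new in the product? In `C[N:7](C)[CH2:1][C@H:8](N)[O:2]N`, the methylene carbon C1 now bears the dimethylamino group, and C8 now bears O2 with its amino group.

Both barriers are electronic energies in the gas phase, counted from the minimum at the reactant end of the path, on geometries from B3LYP-D3(BJ)/def2-SVP.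

Between B3LYP/def2-SVP and B3LYP-D3(BJ)/def2-SVP this step's barrier moves by +0.2 kcal/mol: from 72.0 kcal/mol to 72.2 kcal/mol. Eight of ten of the 107 steps of its class computed alike show a move between -0.8 kcal/mol and +0.3 kcal/mol, with a median of -0.2 kcal/mol: this step lies inside that span. The class's median move is small, -0.2 kcal/mol, so it is the allowance that counts; for a next step of this class computed alike, add the class's median to its barrier at B3LYP/def2-SVP and allow 0.6 kcal/mol either way for the barrier at B3LYP-D3(BJ)/def2-SVP: eight of ten or more of the counted steps lay inside. With nothing added this step's barrier at B3LYP/def2-SVP lies 0.2 kcal/mol from the one at B3LYP-D3(BJ)/def2-SVP; the class's median brings it to 71.8 kcal/mol, which is 0.4 kcal/mol off: within the allowance; here the barrier at B3LYP/def2-SVP taken as it is lies nearer than the sum. This step is itself among the 107 steps counted.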